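How much can one group do to a barrier when it sits on a carbon that is about to take on a new bond? The reaction in view is `N#CC/[CH:4]=[S+:1]/[O-:9].COC(=O)C[C:8]#[CH:7]>>COC(=O)C[C:8]1=[CH:7][O:9][S:1][C@@H:4]1CC#N`. Two bonds form in it, C4-C8 and O9-C7, and the atoms C4, S1, O9, C7 and C8 end up in a five-membered ring. C4-S1 drops to a single bond, the triple bond C8-C7 becomes a double bond, and the formal charges on S1 and O9 are gone in the product. The partner `N#CC/[CH:4]=[S+:1]/[O-:9]` stays the same throughout. The alkyne `[CH:7]#[C:8]CC(=O)OC` carries a (methoxycarbonyl)methyl group on C8; the alkyne `C#CC(C)(C)C` carries a tert-butyl group on that same carbon, and nothing else differs between the two reactions. The varied group therefore stands directly on an atom that gains a bond, the atom that C4 attacks.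

Three questions are open. How far apart do the two barriers lie? Does the bond at the substituted carbon stand at a different stage from the bond at the other alkyne carbon in either member? And where does each step end?

Unless something else is named, an energy here is an electronic energy at ωB97M-V/def2-TZVP on geometries from B3LYP-D3(BJ)/def2-SVP in the gas phase and a barrier is counted from the separated molecules. Turning to the two reactions, from the (methoxycarbonyl)methyl member to the tert-butyl member the barrier in electronic energy above the separated molecules at ωB97M-V/def2-TZVP//B3LYP-D3(BJ)/def2-SVP in the gas phase goes up by 5.7 kcal/mol, from 18.9 kcal/mol to 24.6 kcal/mol.

The transition states come next, and progress along a bond is read from its bond order: bond orders are Wiberg bond orders in the IAO basis, at B3LYP-D3(BJ)/def2-SVP. In each transition state the reacting atoms form a ring of five atoms. The transition state is early in both members. The bond to ask about is C4-C8, which ends on the carbon carrying the varied group; its counterpart is O9-C7, at the other alkyne carbon. At the transition state of the (methoxycarbonyl)methyl member, C4-C8 and O9-C7 are about equally far along, and C4-C8 and O9-C7 are about equally far along at the transition state of the tert-butyl member. Across the pair, the two members are about the same in the C4-C8 distance, the O9-C7 distance, the share of its change in bond order that C4-C8 has made and the share of its change in bond order that O9-C7 has made, all at the transition state.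

The remaining contrast lies at the end of the step, in the ring products `COC(=O)CC1=COS[C@@H]1CC#N` and `CC(C)(C)C1=COS[C@@H]1CC#N`. For these two products, the reaction energy in electronic energy between the separate, relaxed molecules of the two sides at ωB97M-V/def2-TZVP//B3LYP-D3(BJ)/def2-SVP in the gas phase for the tert-butyl member, -52.5 kcal/mol, is higher than that for the (methoxycarbonyl)methyl member, -58.7 kcal/mol. One further view of the two barriers comes from the geometries' own level: the barrier in electronic energy above the separated molecules at B3LYP-D3(BJ)/def2-SVP in the gas phase for the (methoxycarbonyl)methyl member, 7.3 kcal/mol, is lower than that for the tert-butyl member, 13.7 kcal/mol.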